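Begin at the reactant end of the path, with the molecule as drawn and its reacting atoms numbered: `CCC(=O)c1ccc[c:4]([O:3][C:2](SC)=[S:6])c1`. What is actually bonded to what? C4 is a carbon of a benzene ring, and it holds O3. O3 is bonded to C2. C2 carries S6 by a double bond and also holds a methylsulfanyl group, whose sulfur bears no label. A ketone side chain stands on the same ring, two ring bonds from C4.

The claim to test is the whole reaction: `CCC(=O)c1ccc[c:4]([O:3][C:2](SC)=[S:6])c1>>CCC(=O)c1ccc[c:4]([S:6][C:2](SC)=[O:3])c1`. Read the two sides against each other, atom by atom. C4 holds O3 on the left and S6 on the right, so C4-S6 forms and C4-O3 breaks. C2 stays bonded to both O3 and S6, and the drawing also shows a swap of bond types there: O3-C2 rises to a double bond, and C2-S6 drops to a single bond. The methylsulfanyl group stays on C2 on both sides, and the ketone side chain stays on the ring.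

The step drawn here, read from left to right, is a 1,3 shift of an aryl group from oxygen to sulfur in O-aryl thiono compounds.

A drawing gives neither distances nor energies, and those are what have to be checked. One convention for all that comes: the setting, unless another is named: electronic energy, B3LYP-D3(BJ)/def2-SVP, the gas phase, with a barrier measured from the minimum at the reactant end of the path. By bond order is meant the Wiberg bond order in the IAO basis, by charge the IAO charge.

How far is S6 from C4 at the opening of the stretch in which the bonds change, and how long is C4-O3 there? 1% into the stretch of the path in which the bonds change, the electronic energy at B3LYP-D3(BJ)/def2-SVP in the gas phase stands at 15.6 kcal/mol above the minimum at the reactant end of the path; C4-S6 is 2.62 Å long (bond order 0.06), C4-O3 is 1.46 Å long (0.89).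

Where, on the passage of C4 from O3 to S6, does the transition state lie? The transition state comes at 48% of the stretch of the path in which the bonds change. How far have the bonds at C4 come there? Judged by how far the bond changes have come at the transition state, 53% on average (under 40% early, over 60% late), the transition state is central; the per cent of the stretch says where it lies on the way, which is another measure. How high is the climb to that point for C4? The calculation finds a barrier of 39.8 kcal/mol in electronic energy above the minimum at the reactant end of the path at B3LYP-D3(BJ)/def2-SVP in the gas phase. Beside that figure stands a barrier of 41.2 kcal/mol in electronic energy above the minimum at the reactant end of the path at ωB97M-V/def2-TZVP//B3LYP-D3(BJ)/def2-SVP in the gas phase.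

And C4-S6 and C4-O3, further along the stretch? 75% into the stretch of the path in which the bonds change, the electronic energy at B3LYP-D3(BJ)/def2-SVP in the gas phase stands at 28.4 kcal/mol above the minimum at the reactant end of the path; C4-S6 is 2.13 Å long (bond order 0.84), C4-O3 is 2.11 Å long (0.11).

How much remains? The path goes on beyond the point at 75% of that stretch: the energy there is still 41.6 kcal/mol above the minimum at the product end of the path. The step comes out with a -13.2 kcal/mol reaction energy in electronic energy between the minima at the two ends of the path at B3LYP-D3(BJ)/def2-SVP in the gas phase.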